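`CC(=O)[C:1]#[N+:6][O-:5].c1cc([CH:4]=[CH2:3])cs1`

Two new bonds, C1-C4 and O5-C3, have to be made, and one bond each has to go from the multiple links C1-N6 and C4-C3: `CC(=O)[C:1]#[N+:6][O-:5].c1cc([CH:4]=[CH2:3])cs1>>CC(=O)[C:1]1=[N:6][O:5][CH2:3][C@@H:4]1c1ccsc1`. The step drawn here, read from left to right, is a 1,3-dipolar cycloaddition of a nitrile oxide to an alkene. The nitrile oxide `CC(=O)[C:1]#[N+:6][O-:5]` holds the three-atom chain C1, N6, O5: C1 is triple-bonded to N6, N6 carries a formal positive charge, and the terminal O5 carries a formal negative charge. C1 also bears an acetyl group, joined through its carbonyl carbon. The alkene `[CH2:3]=[CH:4]c1ccsc1` is a vinylthiophene: C3 is a methylene end, while C4 holds one hydrogen and is joined to a ring carbon of the thiophene that is separated from the sulfur by one further ring carbon. The product `CC(=O)[C:1]1=[N:6][O:5][CH2:3][C@@H:4]1c1ccsc1` is a single molecule with a ring of five atoms in the sequence C1, N6, O5, C3, C4. C1-C4 is the new bond between the nitrile oxide carbon and the alkene carbon bearing the thiophene, and O5-C3 is the new bond between the oxygen and the methylene end. C4-C3 drops to a single bond, and C1-N6 is drawn as a double bond. The product carries no formal charges. The acetyl group and the thiophene ring stand on the neighbouring ring atoms C1 and C4, and C4 is a stereocentre, drawn with one configuration. The comparison is of electronic energies in the gas phase; only the level of the energy changes: the geometries are those of B3LYP-D3(BJ)/def2-SVP; reaction energies are differences between the separate, relaxed molecules of the two sides. At B3LYP-D3(BJ)/def2-SVP this step's reaction energy is -44.0 kcal/mol; at ωB97M-V/def2-TZVP it is -51.7 kcal/mol; the shift is -7.7 kcal/mol. Over 1,539 counted steps of this class, shifts run from -9.6 kcal/mol to -5.8 kcal/mol in eight cases of ten, with a median of -7.2 kcal/mol; this step is among those counted and lies inside that span. With a further step of this class in hand, its reaction energy at B3LYP-D3(BJ)/def2-SVP less 7.2 kcal/mol stands for the one at ωB97M-V/def2-TZVP, with a margin of 2.4 kcal/mol (how far the span above reaches from its median); the margin is on the shift between the two levels alone, not on how accurate either level is. On this step: -44.0 kcal/mol less 7.2 kcal/mol gives -51.2 kcal/mol; the value computed at ωB97M-V/def2-TZVP is -51.7 kcal/mol, 0.5 kcal/mol away, inside the margin.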